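Let us start from what is drawn. In `C[c:9]1[cH:3]o[cH:5][c:1]1N` we have a five-membered ring with one oxygen. C9 carries a methyl group, its neighbour C1 carries an amino group, and C3 and C5 are the two ring carbons bonded to the oxygen, each with one hydrogen. In the product, `C[C:9]1=[C:1](N)[CH:5]2O[CH:3]21`, C3 and C5 are joined directly, so the oxygen now bridges two bonded carbons in a three-membered ring, and C9, C1, C5 and C3 make a four-membered ring fused to it.

We go through the bonds one at a time. C5-C3 forms, across the ring. C1-C5 drops to a single bond. C9-C3 drops to a single bond. C1-C9, between the methyl-bearing and the amino-bearing carbon, rises to a double bond. No bond breaks as drawn, and the oxygen keeps both of its carbon neighbours.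

What do we want to know? How high is the barrier of this ring closure? And how far does that number differ from one level of theory to another, when the structures stay as they were optimised?

Before any energy goes on the board we fix the convention: barriers are counted from the minimum at the reactant end of the path; unless something else is named they are given in electronic energy, in the gas phase, at B3LYP-D3(BJ)/def2-SVP.

Now the barriers, level by level: keeping the structures of the saddle point and of the minima on both sides as B3LYP-D3(BJ)/def2-SVP gave them, the barrier in electronic energy above the minimum at the reactant end of the path in the gas phase is 96.6 kcal/mol at B3LYP-D3(BJ)/def2-SVP, 96.0 kcal/mol at B3LYP/def2-SVP and 96.5 kcal/mol at M06-2X/def2-TZVP.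

The reaction energies get their own corner of the board. With the geometry's own level we have a 62.0 kcal/mol reaction energy in electronic energy between the minima at the two ends of the path at B3LYP-D3(BJ)/def2-SVP in the gas phase. Next to it we write a 61.0 kcal/mol reaction energy in electronic energy between the minima at the two ends of the path at B3LYP/def2-SVP//B3LYP-D3(BJ)/def2-SVP in the gas phase. The third entry is a 57.6 kcal/mol reaction energy in electronic energy between the minima at the two ends of the path at M06-2X/def2-TZVP//B3LYP-D3(BJ)/def2-SVP in the gas phase.

That leaves the shifts of the barrier against the geometry's own level, in the same order. For the saddle point of this ring closure, going from B3LYP-D3(BJ)/def2-SVP to B3LYP/def2-SVP//B3LYP-D3(BJ)/def2-SVP, in electronic energy in the gas phase, moves the barrier, counted from the minimum at the reactant end of the path, by 0.6 kcal/mol, which counts as about the same. And for the last level on the board, going from B3LYP-D3(BJ)/def2-SVP to M06-2X/def2-TZVP//B3LYP-D3(BJ)/def2-SVP, in electronic energy in the gas phase, moves the barrier, counted from the minimum at the reactant end of the path, by 0.1 kcal/mol, which counts as about the same.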